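A: The problem as set. Take the step `C=[C:7]=[C:9](C)[CH:4](N)[O:6]C>>C=[C:7]([O:6]C)/[C:9](C)=[CH:4]\N`, a single molecule on each side. How high is the barrier above the reactant, and what is the reaction energy?

Bond orders (Wiberg, IAO basis) and IAO charges are ours, at B3LYP-D3(BJ)/def2-SVP on the geometries of the RGD1 data set. The saddle point and the energies are that set's own: electronic energies at B3LYP-D3/TZVP in the gas phase, each side as the set optimised it. The set assigned the saddle point to this reaction with a trained classifier, and it reports no path followed from it at a DFT level.

B: Which bonds does a solver have to name?

A: Read the drawn structures. In the reactant the methoxy oxygen O6 sits on C4, which also bears the amino group. In the product O6 sits on C7, the middle carbon of the allene. C7-O6 forms and C4-O6 breaks. C7-C9 drops to a single bond and C9-C4 rises to a double bond.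

B: And the kind of transition state?

A: The reacting atoms C4, C9, C7 and O6 form a ring of four atoms.

B: What would one say from the structures alone?

A: The forecaster reasoned that the amino group would feed electrons toward C4 and soften the cost of breaking the bond to oxygen. It reasoned that the product should be the more stable side, so the transition state should come early. The forecaster thought the four-membered arrangement would keep the barrier from being small. It expected the breaking bond to be stretched, and it expected the forming bond to be somewhat longer than that.

B: What is the geometry at the saddle point?

A: The calculation gives C7-O6 at 1.95 Å and C4-O6 at 2.11 Å at the transition state. On the forming bond: the forecast of 2.15 Å for C7-O6 was 0.20 Å too long. On the breaking bond: the forecast of 2.00 Å for C4-O6 was 0.11 Å too short, which counts as a hit.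

B: How far has each bond changed?

A: In shares of bond order, C7-O6 stands at 38% of its change in bond order, and C4-O6 stands at 65% of its change in bond order.

B: Now the height.

A: The calculation gives a barrier of 48.7 kcal/mol above the reactant. On that energy: the blind forecast of 28.0 kcal/mol for the barrier was 20.7 kcal/mol too low.

B: And the two sides against each other?

A: The calculation gives a -19.8 kcal/mol reaction energy. For the back reaction it gives a reverse barrier above the product that comes to 68.5 kcal/mol.

In short: a barrier of 48.7 kcal/mol above the reactant at B3LYP-D3/TZVP; a reaction energy of -19.8 kcal/mol at B3LYP-D3/TZVP.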